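Which bonds break and which form in `CC[O:1][C@:5]1(C[Si](C)(C)C)[N:6]=[N:8]1>>CC[O:1][C:5]C[Si](C)(C)C.[N:6]#[N:8]`, read from left to right?

C5-N6 and C5-N8 are the two bonds that break. The step drawn here, read from left to right, is a loss of dinitrogen from a diazirine to a carbene. Take the left side atom by atom. The reactant `CC[O:1][C:5]1(C[Si](C)(C)C)[N:6]=[N:8]1` contains a three-membered ring built from C5, N6 and N8. Within that ring, N6 and N8 are joined to each other by a double bond, and each of them is bonded to C5. C5 is the only carbon of the ring and has four neighbours: N6, N8, O1 and a methylene carbon. O1 is the oxygen of an ethoxy group. The methylene carbon carries a trimethylsilyl group, so silicon stands one carbon away from C5.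

The right side holds two separate molecules, and the ring is gone. `CC[O:1][C:5]C[Si](C)(C)C` is the carbene, in which C5 has two neighbours, O1 and the methylene carbon, and bears no hydrogen. `[N:6]#[N:8]` is dinitrogen, made of N6 and N8 alone. No pair of atoms that is unbonded on the left is bonded on the right, and neither side carries a formal charge as drawn. Between N6 and N8 the drawing has a double bond on the left and a triple bond on the right.

Both levels are run on one set of geometries, from B3LYP-D3(BJ)/def2-SVP; each reaction energy is taken between the separate, relaxed molecules of the two sides; the energies are electronic, in the gas phase. From M06-2X/def2-TZVP to ωB97M-V/def2-TZVP this step's reaction energy goes from -3.4 kcal/mol to -5.5 kcal/mol: the reaction energy shifts by -2.1 kcal/mol. Within the class, over 107 counted steps, shifts run from -2.9 kcal/mol to -1.8 kcal/mol in eight cases of ten, with a median of -2.6 kcal/mol; this step is among those counted and lies inside that span. On a further step of the class, the class's rule gives its reaction energy at ωB97M-V/def2-TZVP as the one at M06-2X/def2-TZVP less 2.6 kcal/mol, usually to within 0.8 kcal/mol, that span's farthest reach from its median; the margin is on the shift between the two levels alone, not on how accurate either level is. This step by the rule: -3.4 kcal/mol less 2.6 kcal/mol comes to -6.0 kcal/mol; at ωB97M-V/def2-TZVP the calculation gives -5.5 kcal/mol; the difference, 0.5 kcal/mol, is inside the margin.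

How often such an estimate holds was counted on some computed cases of the class; for further cases it may hold less often.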